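`CCO[C:1]1=[C:6](Cl)[C@@H:9]2CC[C@H:5]1[C:3]2=[O:8]`

An ethoxy group sits on C1 and a chlorine atom on C6 in `CCO[C:1]1=[C:6](Cl)[C@@H:9]2CC[C@H:5]1[C:3]2=[O:8]>>CCO[C:1]1=[CH:5]CC[CH:9]=[C:6]1Cl.[C-:3]#[O+:8]`. C1 and C6 share the carbon-carbon double bond of the ketone, so the two substituents stand on neighbouring carbons. The step drawn here, read from left to right, is a cheletropic loss of carbon monoxide from a cyclic ketone to a diene.

The carbon that departs is C3, the carbonyl carbon, and it carries no substituent of its own: its bonds go to O8, C5 and C9. C5 and C9 are the two ring carbons that hold it, and each bears one hydrogen. C5 is bonded to C1, the carbon with the ethoxy group. C9 is bonded to C6, the carbon with the chlorine atom. Each of C5 and C9 also has a methylene neighbour, and these two methylene groups are bonded to each other. Three links therefore join C5 to C9: C3 alone, the pair C1 and C6, and the pair of methylene carbons. Seven carbons make up this bicyclic frame. C5 and C9 are both drawn with a defined configuration.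

One molecule goes in and two come out. C9-C3 breaks and C5-C3 breaks in the same step, and the drawing shows no new bond between atoms that were apart. The six carbons left behind form the ring of the diene. In that ring, C9-C6 rises to a double bond and C1-C5 rises to a double bond, while C6-C1 drops to a single bond. The diene thus runs through C5, C1, C6 and C9, with the ethoxy group and the chlorine atom on its two inner carbons and one hydrogen on each of its two outer carbons. The drawn diene has no stereocentre. The two methylene groups stay bonded to C5 and C9 and are not part of the drawn change. C3 and O8 leave as carbon monoxide: the carbonyl double bond of the ketone is drawn there as a triple bond, with a negative formal charge on C3 and a positive one on O8.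

A bond's progress is the share made of its change in Wiberg bond order from end to end of the path; the energies, electronic, in the gas phase, at B3LYP-D3(BJ)/def2-SVP, count from the minimum at the reactant end of the path. 33.9 kcal/mol up to the saddle point, +5.6 kcal/mol from end to end of the path. The saddle point in numbers: C9-C3 2.09 Å (bond order 0.41) and C5-C3 2.06 Å (bond order 0.42). There the two breaking bonds have come 55% of their way on the mean; in its class, 333 steps computed alike, the median is 58% and eight of ten lie between 56% and 60%: this step lies at the lower edge of that span, within a point of its end. Up to a reaction energy of +28.4 kcal/mol, their median, these steps make up the less uphill half, with saddle points at a median of 57%; the other half at 58%: within a point of each other: in this class the two halves do not part; this step is of the less uphill half. Three classes computed alike, in the order of their median reaction energies, each with that median and with the median of how far the bonds have come at its saddle points: 405 steps of the kind a 1,3-dipolar cycloaddition of a sulfine (a thiocarbonyl oxide) to an alkyne: -57.5 kcal/mol, 30%; 94 steps of the kind a six-electron ring closure of a dienylketene to a cyclohexa-2,4-dienone: -28.2 kcal/mol, 28%; this step's own class, 333 steps: +28.4 kcal/mol, 58%. Eight of ten or more of the steps of this step's class keep within 2 points of its median; allow for as much on a next step of the class. At the more reliable ωB97M-V/def2-TZVP the median reaction energy for the 1,3-dipolar cycloaddition of a sulfine to an alkyne would be about -50 kcal/mol in place of -57.5 kcal/mol.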